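`c1ccc([C:8]#[N+:1][CH2-:5])cc1.COCC[C:3]#[CH:9]>>COCC[C:3]1=[CH:9][CH2:5][N:1]=[C:8]1c1ccccc1`

`[CH:8]#[N+:1][CH2-:5].COCC[C:3]#[CH:9]>>COCC[C:3]1=[CH:9][CH2:5][N:1]=[CH:8]1`

The pair shown is made of two reactions of a single class: each time, from left to right as drawn, a 1,3-dipolar cycloaddition of a nitrile ylide to an alkyne.

The two reactions differ at C8: the phenyl member has a phenyl group on this atom, the hydrogen member a hydrogen atom. The left-hand side of each reaction holds two molecules. One is a nitrile ylide, in which C8 is triple-bonded to N1 and N1 is single-bonded to the methylene carbon C5; N1 has a positive formal charge and C5 a negative one. The other is the same terminal alkyne in both members: C3 and C9 share a triple bond, C9 carries a hydrogen atom, and C3 carries a methoxyethyl chain. The right-hand side of each reaction is one neutral molecule with a five-membered ring. The ring runs through C3, C9, C5, N1 and C8. Two bonds are new on this side: C8-C3 and C5-C9, each joining a carbon of the ylide to a carbon of the alkyne. Both triple bonds are gone: C3-C9 is a double bond on the right-hand side, and the carbon-nitrogen triple bond of the ylide is a double bond between the same two atoms. The formal charges are gone as well. The changed group stands directly on an atom whose bonds change: on the left-hand side C8 holds it at the end of the ylide, and on the right-hand side C8 holds it as a ring atom, with the new bond C8-C3 and the double bond to nitrogen beside it.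

Lower means further towards the negative; at 1.0 kcal/mol or less apart, two reaction energies are too close to call; both reaction energies are defined alike: the difference between the separate, relaxed molecules of the two sides, with the left-hand side subtracted; the structures of reactants and products were optimised once, at B3LYP-D3(BJ)/def2-SVP, and both levels use them; gas phase and electronic energy are common to the four reaction energies.

The reaction energies at B3LYP-D3(BJ)/def2-SVP are -90.9 kcal/mol (the phenyl member) and -92.8 kcal/mol (the hydrogen member): a difference of 1.9 kcal/mol, and the hydrogen member lies lower.

At B3LYP-D3(BJ)/def2-TZVP the phenyl member shows a reaction energy of -85.2 kcal/mol, the hydrogen member one of -86.8 kcal/mol: a difference of 1.6 kcal/mol, and the hydrogen member lies lower.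

The hydrogen member's reaction energy less the phenyl member's equals the energy of an exchange on paper, in which the hydrogen member's reaction runs forwards and the phenyl member's backwards.

The step from B3LYP-D3(BJ)/def2-SVP to B3LYP-D3(BJ)/def2-TZVP changes the reaction energy of the phenyl member by +5.7 kcal/mol and that of the hydrogen member by +6.0 kcal/mol; the difference between the two changes by 0.3 kcal/mol, from -1.9 kcal/mol to -1.6 kcal/mol.

For this class the count runs over 330 pairs, which draw on 305 reactions: a reaction energy shifts by 5.7 kcal/mol in the median, a difference by 0.3 kcal/mol (sizes only); eight in ten differences change by 0.6 kcal/mol at most; 193 pairs can be ranked at B3LYP-D3(BJ)/def2-SVP, and at B3LYP-D3(BJ)/def2-TZVP the ranking is unchanged in 174, reversed in none and lost, as too close, in 19; this pair is one of the pairs counted for the class.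

Looking ahead to the next pair of this class, the difference at B3LYP-D3(BJ)/def2-SVP is kept as the estimate at B3LYP-D3(BJ)/def2-TZVP, with 0.6 kcal/mol either way covering eight cases out of ten; the lower member stays the lower in 174 of 193 pairs that can be ranked; single reaction energies are shifted at least twice as much, 5.7 kcal/mol against 0.3 kcal/mol in the median; what is measured is the change of level, not the error of either level.

Carried over unchanged, this pair's difference would be off by 0.3 kcal/mol, within the 0.6 kcal/mol allowed; the hydrogen member stays the lower member, at B3LYP-D3(BJ)/def2-SVP and at B3LYP-D3(BJ)/def2-TZVP.

How often such an estimate holds was counted on some computed cases of the class; for further cases it may hold less often.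

With the geometries unchanged, a better level, ωB97M-V/def2-TZVP, gives reaction energies of -94.1 kcal/mol for the phenyl member and -95.0 kcal/mol for the hydrogen member.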